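The bonds to be made and broken are read from `C[B:9](C)[O:2][CH:5]=[CH2:6].CC(C)([N+](=O)[O-])[CH:7]=[O:3]>>CC(C)([N+](=O)[O-])[C@H:7]([CH2:6][CH:5]=[O:2])[O:3][B:9](C)C`: C6-C7 forms, B9-O3 forms, and O2-B9 breaks. As drawn, from left to right, this step is an aldol addition of a boron enolate to an aldehyde over a ring of six in which boron passes from the enolate's oxygen to the aldehyde's. Partner A is `[CH2:6]=[CH:5][O:2][B:9](C)C`, which bears O2, C5, C6 and B9, and partner B is `CC(C)([CH:7]=[O:3])[N+](=O)[O-]`, which bears O3 and C7. In the drawn structures, O2 joins C5 to B9, B9 bears two methyl groups, and C6 is a methylene end double-bonded to C5. C7, the aldehyde carbon, is bonded to O3 and to a carbon bearing two methyl groups and a nitro group. Alongside the three bonds named above, C5-O2 rises to a double bond, while C6-C5 and O3-C7 each drop to a single bond. Tracing O2, C5, C6, C7, O3 and B9 through the new bonds closes a ring of six atoms.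

How long are the forming and breaking bonds at the saddle point, and how far has each of them come? The optimised structure, a chair in its ring of six atoms, has 2.44 Å for C6-C7 and 1.64 Å for B9-O3 and 1.50 Å for O2-B9 at the transition state. Bond orders are Wiberg bond orders in the IAO basis and charges are IAO charges, at B3LYP-D3(BJ)/def2-SVP. The saddle point carries C6-C7 with a bond order of 0.22 at the transition state, B9-O3 with a bond order of 0.60 and O2-B9 with a bond order of 0.82. Which bond has moved on the path from the reactants to the product? At the transition state, C6-C7 is less advanced than B9-O3, and B9-O3 is further along than O2-B9 at the transition state. Where, then, does the saddle point lie between the two ends? The three forming and breaking bonds have made 33% of their change in bond order on average at the transition state, and this is an early transition state.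

Which pairing of frontier orbitals lies closer across the two partners? The gap from the HOMO of partner A to the LUMO of partner B at B3LYP-D3(BJ)/def2-SVP, 4.6 eV, is smaller than the gap from the HOMO of partner B to the LUMO of partner A at B3LYP-D3(BJ)/def2-SVP, 7.7 eV. The next question concerns energy, and unless something else is named, an energy here is a free energy (low modes after Grimme, 1 atm) at ωB97M-V/def2-TZVP on geometries from B3LYP-D3(BJ)/def2-SVP in the gas phase and a barrier is counted from the separated molecules. What does it cost to bend each partner into the shape it has at the saddle point? The electronic distortion energy of partner A at B3LYP-D3(BJ)/def2-SVP in the gas phase, 29.6 kcal/mol, is larger than that of partner B, 4.5 kcal/mol. What do the two partners recover from each other in that shape? The calculation gives an electronic interaction energy of -36.6 kcal/mol between the two distorted partners at the transition state at B3LYP-D3(BJ)/def2-SVP in the gas phase. How high is the step as a whole, and where does it end? The climb comes out as a barrier that comes to 19.5 kcal/mol above the separated molecules, in free energy (low modes after Grimme, 1 atm) at ωB97M-V/def2-TZVP//B3LYP-D3(BJ)/def2-SVP in the gas phase. The path closes with a reaction energy that comes to -12.2 kcal/mol between the separate, relaxed molecules of the two sides, in free energy (low modes after Grimme, 1 atm) at ωB97M-V/def2-TZVP//B3LYP-D3(BJ)/def2-SVP in the gas phase.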